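`Clc1ccc([CH:2]=[N+:3]=[N-:4])cc1.N#C[C:9]#[C:7]C#N`

Which bonds change when this diazo compound meets this alkyne, and what margin do I keep on the barrier of a further reaction of this class?

Let us begin with the ring of atoms in which the bonds change: at the saddle point the reacting atoms C2, N3, N4, C7 and C9 form a ring of five atoms, and you can find each label in the reaction as drawn: `Clc1ccc([CH:2]=[N+:3]=[N-:4])cc1.N#C[C:9]#[C:7]C#N>>N#C[C:9]1=[C:7](C#N)[N:4]=[N:3][C@@H:2]1c1ccc(Cl)cc1`. As drawn, from left to right, this step is a 1,3-dipolar cycloaddition of a diazo compound to an alkyne.

Take the molecules one at a time. The diazo compound `Clc1ccc([CH:2]=[N+:3]=[N-:4])cc1` carries a chain of three atoms, C2, N3 and N4, joined by two double bonds. N3 bears a formal positive charge and the terminal N4 a formal negative charge. C2 bears one hydrogen and a benzene ring, and that ring has a chlorine atom at the position opposite C2. The alkyne `N#C[C:9]#[C:7]C#N` has a triple bond between C7 and C9. Each of these two carbons bears one cyano group and nothing else, so the labels mark two equivalent carbons in the free alkyne.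

Now the changes. The two ends of the diazo chain each meet one end of the triple bond: C2 meets C9, and N4 meets C7. C2-C9 forms, and N4-C7 forms. C2-N3 drops to a single bond, and C9-C7 drops to a double bond. N3 and N4 are joined by a double bond on both sides of the arrow as drawn. No hydrogen moves and no atom leaves.

The product `N#C[C:9]1=[C:7](C#N)[N:4]=[N:3][C@@H:2]1c1ccc(Cl)cc1` is a neutral ring with C2-C9 and N4-C7 as its new bonds. C2 is now a saturated carbon bearing its hydrogen and the chlorinated benzene ring, drawn with a defined configuration, and C7 and C9 are ring carbons that each bear a cyano group.

Counted from the separated molecules; in this class two molecules meet at the saddle point; all at B3LYP-D3(BJ)/def2-SVP in the gas phase, the geometries and harmonic frequencies too. The energy that vibrations keep at absolute zero, the zero-point energy, differs between starting point and saddle point: that difference is added. This reaction's barrier: 5.4 kcal/mol in electronic energy, 6.1 kcal/mol with zero-point energy; the correction is +0.7 kcal/mol. Over 227 counted reactions of the class: a median of +0.8 kcal/mol, +0.5 kcal/mol to +1.2 kcal/mol for four in five. A margin of 0.4 kcal/mol around the electronic barrier plus 0.8 kcal/mol took in at least four in five of these reactions: keep it for a further reaction. Here: 6.2 kcal/mol by the sum, 6.1 kcal/mol by the calculation: 0.1 kcal/mol apart, inside the margin.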